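Read as drawn, the open-chain reactant `C/[CH:3]=[C:6](/C)[CH:7]=[C:4](N)N` is a four-carbon diene unit with unlike ends. C4 carries two amino groups. C3, at the opposite end, carries one methyl group and one hydrogen. Of the two inner carbons, C6 bears a methyl group and C7 bears only a hydrogen. The whole reaction, `C/[CH:3]=[C:6](/C)[CH:7]=[C:4](N)N>>C[C@H:3]1[C:4](N)(N)[CH:7]=[C:6]1C`, is a ring closure of this chain. C4-C3 forms, and the ring that results has four members: C3, C4, C7 and C6. In the drawing, C4-C7 drops to a single bond, C6-C3 drops to a single bond, and C6-C7 rises to a double bond. The reacting atoms at the transition state make up a ring of four atoms.

In the cyclobutene, C3 has four different neighbours: a hydrogen, a methyl group, C4 and C6. C3 is a stereocentre of the product. The diene is achiral, so the reaction gives both enantiomers. The two computed paths are one and the same reaction: both change the same four bonds, and they are told apart by name and by how the product is written. Any gap between their numbers comes only from the shapes of the structures computed, not from the hand or stereo mark drawn. Path 2 ends at `C[C:6]1=[CH:7][C:4](N)(N)[C@@H:3]1C`, with the configuration at C3 specified. Path 1 ends at `CC1=CC(N)(N)C1C`, the same connectivity with no configuration assigned at that carbon. Three questions are open. How does the new bond compare between the two saddle points? Where along each path does the saddle point lie? How high is each barrier from the common reactant minimum, and is there a gap between them?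

For the first question a convention is needed: by bond order is meant the Wiberg bond order in the IAO basis, at B3LYP-D3(BJ)/def2-SVP. With that fixed, the calculation finds that the two paths are about the same in the C4-C3 distance and the share of its change in bond order that C4-C3 has made, all at the transition state. On the second question, the transition state is central in both paths.

The energies come next, and for them the level is ωB97M-V/def2-TZVP//B3LYP-D3(BJ)/def2-SVP in the gas phase and the energies are given in electronic energy, unless something else is named; a barrier is counted from the minimum at the reactant end of the path. The calculation gives the heights from the shared reactant as follows in one statement: the barrier in electronic energy above the minimum at the reactant end of the path at ωB97M-V/def2-TZVP//B3LYP-D3(BJ)/def2-SVP in the gas phase on path 1, 48.1 kcal/mol, and that on path 2, 48.1 kcal/mol, are about the same. The closure also has a cost between its end points, and there the reaction energy in electronic energy between the minima at the two ends of the path at ωB97M-V/def2-TZVP//B3LYP-D3(BJ)/def2-SVP in the gas phase on path 1, 13.8 kcal/mol, and that on path 2, 13.8 kcal/mol, are about the same. At the level of the geometries themselves, the calculation gives a barrier on path 2 of 46.7 kcal/mol in electronic energy above the minimum at the reactant end of the path at B3LYP-D3(BJ)/def2-SVP in the gas phase. The companion value is a barrier on path 1 of 46.7 kcal/mol in electronic energy above the minimum at the reactant end of the path at B3LYP-D3(BJ)/def2-SVP in the gas phase.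

What remains is the gap itself. According to the calculation, the barrier in electronic energy above the minimum at the reactant end of the path at ωB97M-V/def2-TZVP//B3LYP-D3(BJ)/def2-SVP in the gas phase of path 2 and that of path 1 lie 0.0 kcal/mol apart, which counts as about the same. As to a verdict, path 1 and path 2 are the same reaction, so there is no winner to name.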